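How far along its path does the saddle point of this step lie, and does it go with the other steps of its class?

Let us begin at the reactant end of the path, before any bond has started to change. The reaction as drawn is `O=[C:5]=[CH:6]Cl.Clc1ccccc1[CH:4]=[O:7]>>O=[C:5]1[C@H:6](Cl)[C@@H:4](c2ccccc2Cl)[O:7]1`. As drawn, from left to right, this step is a [2+2] cycloaddition of a ketene with a carbonyl compound to a beta-lactone.

At this end, each of the two molecules still has all of its drawn bonds. One of them is `O=[C:5]=[CH:6]Cl`, a ketene. Its central carbon, C5, is double-bonded to an oxygen on one side and to C6 on the other, so C5 carries no hydrogen and no further group. C6 is the outer carbon of the ketene, and it bears one hydrogen and one chlorine. The other molecule is `[O:7]=[CH:4]c1ccccc1Cl`, an aromatic aldehyde. Its carbonyl carbon, C4, bears one hydrogen and a benzene ring, and it is double-bonded to O7. That benzene ring carries a chlorine of its own on the ring carbon next to the one bonded to C4, which places this chlorine ortho to the aldehyde group. So there are two chlorines to keep apart: one sits directly on the reacting atom C6, and the other sits on the ring attached to the reacting atom C4.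

Now let us walk through the bond changes. Two bonds form. C6-C4 forms between the outer carbon of the ketene and the aldehyde carbon. C5-O7 forms between the central carbon of the ketene and the aldehyde oxygen. In the same step, C6-C5 drops to a single bond. C4-O7 drops to a single bond as well. The double bond from C5 to the unlabelled oxygen stays as drawn and becomes the carbonyl group of the lactone.

The product is `O=[C:5]1[O:7][C@H:4](c2ccccc2Cl)[C@H:6]1Cl`, and it holds a four-membered ring of three carbons and one oxygen. Walking round that ring, you pass C5, C6, C4 and O7 and return to C5. C6 keeps its hydrogen and its chlorine, and C4 keeps its hydrogen and its chlorinated benzene ring. C4 and C6 are both stereocentres in the product, each drawn with a defined configuration. Every atom of the two reactants ends up in this one product, and no group leaves.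

How far a bond has come means the share that it has made of its change in Wiberg bond order between the path's two ends; energies are electronic, at B3LYP-D3(BJ)/def2-SVP, in the gas phase, counted from the complex of the two partners. 16.1 kcal/mol up to the saddle point, -27.7 kcal/mol from end to end of the path. The saddle point in numbers: C6-C4 2.61 Å (bond order 0.19) and C5-O7 1.64 Å (bond order 0.57). The 342 steps of its class, computed alike, have a median of 34% for how far the two forming bonds have come at the saddle point, and eight of ten lie between 29% and 41%; here it is 36% on the mean: this step lies inside that span. Halved at the median of their reaction energies, -30.7 kcal/mol, these steps show a median of 32% at the saddle points of the more downhill half and of 36% in the other half: 4 points apart, the more downhill half the less far along, but step by step the tie is weak (a correlation of +0.33 between reaction energy and progress; under +0.50): in this class the two halves do not part clearly; this step is of the less downhill half. Three classes, computed alike and ordered by their median reaction energies, each with that median and, behind it, the median of how far the bonds have come at its saddle points: a Diels-Alder reaction with an alkyne as the dienophile, 78 steps: -54.9 kcal/mol, 29%; this step's class, 342 steps: -30.7 kcal/mol, 34%; a four-electron ring opening of a 1-azetine, 284 steps: -6.2 kcal/mol, 46%. In this step's class the bonds have come within 7 points of the class's median in eight of ten or more of the steps: so much to allow for on a next step of the class.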